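Two neutral molecules stand at the start of this case. In `C[S:4]Cc1ccco1` the sulfur S4 carries two carbon groups: a methyl group and a methylene group that leads to a furan ring. The furan ring stands one carbon away from S4. In `CC(=O)[CH2:6][Br:3]` the carbon C6 is a methylene group with two heavy neighbours: the bromine Br3 and the carbonyl carbon of an acetyl group. The reaction as drawn is `C[S:4]Cc1ccco1.CC(=O)[CH2:6][Br:3]>>CC(=O)[CH2:6][S@+:4](C)Cc1ccco1.[Br-:3]`. As drawn, from left to right, this step is a bimolecular alkylation of a sulfide by an alkyl halide to a sulfonium salt. The drawn structures call for two changes: S4-C6 forms and C6-Br3 breaks. On the right-hand side S4 carries three carbon groups and a formal positive charge, and Br3 stands alone as bromide with a formal negative charge.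

From these structures alone the forecaster reasoned that the carbonyl group next to C6 would make this carbon unusually reactive. The forecaster judged that bromide should be a good leaving group. The forecaster argued that the barrier would still have to pay for stretching the bond to bromine, starting from a stabilised complex. The forecaster expected S4-C6 to change ahead of C6-Br3. The forecaster expected a central transition state. The forecaster pictured a single transition state and one continuous descent to the ion pair.

Now to the path itself, from the reactant end towards the product end. The level is B3LYP-D3(BJ)/ma-def2-SVP (with p functions on hydrogen) in a conductor-like polarizable continuum model of acetonitrile and the energies are given in electronic energy, unless something else is named; a barrier is counted from the complex of the two partners; the geometries were optimised in that medium too. For the bonds at C6, by bond order is meant the Wiberg bond order in the IAO basis, by charge the IAO charge.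

How many stages does the path pass through? The blind forecast that the path would run in one stage holds: the path has a single stage.

Where along the path does the transition state lie? The transition state comes at 48% of the stretch of the path in which the bonds change. The blind forecast that the transition state would be central holds: the two forming and breaking bonds have made 47% of their change in bond order at the transition state, on average: by that measure (under 40% early, over 60% late) it is central; where it lies on the way, in per cent of the stretch, is another measure. The atoms to look at there are S4, C6 and Br3. Around C6, at 48% of the stretch of the path in which the bonds change the electronic energy at B3LYP-D3(BJ)/ma-def2-SVP (with p functions on hydrogen) in a conductor-like polarizable continuum model of acetonitrile is 12.1 kcal/mol above the complex of the two partners, with S4-C6 at 2.44 Å (bond order 0.40), C6-Br3 at 2.47 Å (0.45).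

How high is the climb to the transition state? The calculation gives a barrier of 18.9 kcal/mol in electronic energy above the complex of the two partners at ωB97M-V/def2-TZVP//B3LYP-D3(BJ)/ma-def2-SVP (with p functions on hydrogen) in a conductor-like polarizable continuum model of acetonitrile. The path itself has a barrier of 12.1 kcal/mol in electronic energy above the complex of the two partners at B3LYP-D3(BJ)/ma-def2-SVP (with p functions on hydrogen) in a conductor-like polarizable continuum model of acetonitrile. The blind forecast of 17.0 kcal/mol for the barrier in electronic energy above the complex of the two partners at B3LYP-D3(BJ)/ma-def2-SVP (with p functions on hydrogen) in a conductor-like polarizable continuum model of acetonitrile came out 4.9 kcal/mol too high.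

Do S4-C6 and C6-Br3 change together or one after the other? S4-C6 is half changed at 56% of the stretch of the path in which the bonds change, and C6-Br3 is half changed at 45% of that stretch. The blind forecast that S4-C6 would change before C6-Br3 along the path has the numbers leaning against it: they put C6-Br3 ahead, though not by enough on every measure for a firm call.

Then, at C6 once more, at 77% of the stretch of the path in which the bonds change the electronic energy at B3LYP-D3(BJ)/ma-def2-SVP (with p functions on hydrogen) in a conductor-like polarizable continuum model of acetonitrile is 6.5 kcal/mol above the complex of the two partners, with S4-C6 at 2.14 Å (bond order 0.72), C6-Br3 at 2.74 Å (0.16). The point at 77% of that stretch is not the path's end: its energy stands 15.4 kcal/mol above the minimum at the product end of the path. The step has a -8.9 kcal/mol reaction energy in electronic energy between the minima at the two ends of the path at B3LYP-D3(BJ)/ma-def2-SVP (with p functions on hydrogen) in a conductor-like polarizable continuum model of acetonitrile.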